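The molecule `[CH2:7]=[N+:4]1CCC(=O)[N-:9]1` is built on a five-membered ring that holds a carbonyl group and two adjacent nitrogens. N4 carries the positive charge and a methylene end, C7. N9 carries the negative charge and is bonded to the carbonyl carbon. In `C[C:6]#[C:1]CC#N`, C6 bears a methyl group and C1 bears a cyanomethyl group. The reaction as drawn is `O=C1CC[N+:4](=[CH2:7])[N-:9]1.C[C:6]#[C:1]CC#N>>C[C:6]1=[C:1](CC#N)[N:9]2C(=O)CC[N:4]2[CH2:7]1`. As drawn, from left to right, this step is a 1,3-dipolar cycloaddition of an azomethine imine to an alkyne. Two bonds form, C7-C6 and N9-C1. C7-N4 drops to a single bond, and C6-C1, drawn triple in the alkyne, is drawn double in the product.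

How high is the barrier of this step? From which starting point is it counted, and how far does the number move with the level of theory and with the medium around the molecules?

To fix the terms, unless something else is named, barriers are counted from the separated molecules and given in electronic energy, in the gas phase, at ωB97M-V/def2-TZVP//B3LYP-D3(BJ)/def2-SVP. In the calculation, this step has an 8.9 kcal/mol barrier at ωB97M-V/def2-TZVP//B3LYP-D3(BJ)/def2-SVP in the gas phase, in electronic energy, above the separated molecules.

The two partners also form a complex on the way to the saddle point, and this minimum at the reactant end of the path is a starting point of its own. From there the step has a 20.6 kcal/mol barrier at ωB97M-V/def2-TZVP//B3LYP-D3(BJ)/def2-SVP in the gas phase, in electronic energy, above the complex of the two partners. How far apart do the two zeros lie at the level of the geometries? Counted from the complex of the two partners the barrier in electronic energy at B3LYP-D3(BJ)/def2-SVP in the gas phase is 13.2 kcal/mol higher than counted from the separated molecules. The depth of the complex is no sharp number here: in a double-zeta basis close partners borrow each other's basis functions, and that lowers both the complex and the transition state by a few kcal/mol against the separated molecules.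

What happens when the structures stay fixed and only the level of theory changes? Level after level on the same structures (the saddle point and the minima on both sides, from B3LYP-D3(BJ)/def2-SVP), the barrier in electronic energy above the separated molecules in the gas phase reads 4.1 kcal/mol at B3LYP-D3(BJ)/def2-SVP, 13.5 kcal/mol at B3LYP/6-31G(d), 7.7 kcal/mol at M06-2X/6-311+G(d,p), 5.5 kcal/mol at M06-2X/6-31G(d) and 8.9 kcal/mol at ωB97M-V/def2-TZVP.

How far does each of these levels stand from the level of the geometries? Set against B3LYP-D3(BJ)/def2-SVP, B3LYP/6-31G(d)//B3LYP-D3(BJ)/def2-SVP raises the barrier, counted from the separated molecules, by 9.4 kcal/mol; both barriers are in electronic energy in the gas phase. Next, set against B3LYP-D3(BJ)/def2-SVP, M06-2X/6-311+G(d,p)//B3LYP-D3(BJ)/def2-SVP raises the barrier, counted from the separated molecules, by 3.6 kcal/mol; both barriers are in electronic energy in the gas phase. Likewise, set against B3LYP-D3(BJ)/def2-SVP, M06-2X/6-31G(d)//B3LYP-D3(BJ)/def2-SVP raises the barrier, counted from the separated molecules, by 1.4 kcal/mol; both barriers are in electronic energy in the gas phase.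

What remains is the medium, with two solvents and two continuum models for each. At B3LYP-D3(BJ)/def2-SVP, in electronic energy, a conductor-like polarizable continuum model of acetonitrile in place of the gas phase raises the barrier, counted from the separated molecules, by 6.3 kcal/mol, and at B3LYP-D3(BJ)/def2-SVP, in electronic energy, the SMD (solvation model based on density) continuum model of acetonitrile in place of the gas phase raises the barrier, counted from the separated molecules, by 6.2 kcal/mol. For the other solvent, at B3LYP-D3(BJ)/def2-SVP, in electronic energy, a conductor-like polarizable continuum model of toluene in place of the gas phase raises the barrier, counted from the separated molecules, by 3.3 kcal/mol, and at B3LYP-D3(BJ)/def2-SVP, in electronic energy, the SMD (solvation model based on density) continuum model of toluene in place of the gas phase raises the barrier, counted from the separated molecules, by 3.5 kcal/mol.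

Where does the step lead? It closes a new ring and ends at `CC1=C(CC#N)N2C(=O)CCN2C1`.

The path has a -48.7 kcal/mol reaction energy at B3LYP-D3(BJ)/def2-SVP in the gas phase, in electronic energy, between the minima at the two ends of the path. The step ends with a -47.8 kcal/mol reaction energy at ωB97M-V/def2-TZVP//B3LYP-D3(BJ)/def2-SVP in the gas phase, in electronic energy, between the minima at the two ends of the path.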